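`CCC[N-:9]/[N+:4](C)=[N:8]/C.FC(F)(F)[C:1]#[CH:7]>>CCC[N:9]1[N:4](C)[N:8](C)[CH:7]=[C:1]1C(F)(F)F`

`C/[N:8]=[N+:4](\C)[N-:9]c1ccccc1.FC(F)(F)[C:1]#[CH:7]>>C[N:8]1[N:4](C)[N:9](c2ccccc2)[C:1](C(F)(F)F)=[CH:7]1`

Taken from left to right as drawn, the one reaction is a 1,3-dipolar cycloaddition of an azimine to an alkyne and so is the other.

Same in the propyl member and the phenyl member: the alkyne on the left-hand side, with the trifluoromethyl group on C1, a hydrogen on C7 and a triple bond between them, and the azimine's chain of N9, N4 and N8, with a methyl group on N4 and another on N8. As drawn, N4 carries the formal positive charge, N9 the formal negative charge, and N8 is joined to N4 by a double bond. Each left-hand side is two separate molecules. Each right-hand side is one molecule with no formal charges: a five-membered ring running N9, N4, N8, C7, C1. The right-hand side has two new bonds, N8-C7 and N9-C1. Every bond of the left-hand side still joins the same atoms, so none is gone. N8-N4 drops to a single bond. C7-C1 drops to a double bond. The one changed group is the substituent on N9: a propyl group in the propyl member, attached by its terminal carbon, and a phenyl group in the phenyl member, attached by a ring carbon. On the left-hand side it sits directly on N9, an atom whose bonds change. On the right-hand side it stands on that same atom, now a ring nitrogen bonded to N4 and C1, one ring position from the carbon that bears the trifluoromethyl group.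

One definition serves both members: right-hand side less left-hand side, taken between the separate, relaxed molecules of the two sides; only the level changes; the reaction energies stay electronic and in the gas phase; a difference of 1.0 kcal/mol or less is too close to call; above that, the lower reaction energy is the more negative or less positive one; at neither level is a structure relaxed again: reactants and products stand as optimised at B3LYP-D3(BJ)/def2-SVP.

The propyl member has a reaction energy of -61.9 kcal/mol at B3LYP-D3(BJ)/def2-SVP, the phenyl member one of -70.8 kcal/mol, so that the phenyl member lies 8.9 kcal/mol lower.

At B3LYP-D3(BJ)/def2-TZVP the propyl member shows a reaction energy of -52.9 kcal/mol, the phenyl member one of -59.8 kcal/mol; the difference comes to 6.9 kcal/mol, and the lower value belongs to the phenyl member.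

The phenyl member's reaction energy less the propyl member's equals the energy of an exchange on paper, in which the phenyl member's reaction runs forwards and the propyl member's backwards.

On going from B3LYP-D3(BJ)/def2-SVP to B3LYP-D3(BJ)/def2-TZVP the reaction energy of the propyl member shifts by +9.0 kcal/mol, the one of the phenyl member by +11.0 kcal/mol; that takes the difference from -8.9 kcal/mol to -6.9 kcal/mol: a change of 2.0 kcal/mol.

For 570 pairs from 377 reactions of the class, this change of level shifts a reaction energy by 9.5 kcal/mol and the difference within a pair by 1.1 kcal/mol, median sizes; in eight pairs out of ten the difference changes by at most 1.8 kcal/mol; of 447 pairs with a lower member at B3LYP-D3(BJ)/def2-SVP, that member is still the lower at B3LYP-D3(BJ)/def2-TZVP in 411, the other one in none, and the call is too close in 36; this pair was itself counted.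

If a further pair from the class is to be judged, the difference at B3LYP-D3(BJ)/def2-TZVP can be put equal to the one at B3LYP-D3(BJ)/def2-SVP, a rule that is off by 1.8 kcal/mol or less eight times out of ten; the ranking is kept in 411 of 447 ranked pairs; the 1.1 kcal/mol of a difference compares with 9.5 kcal/mol for a reaction energy on its own: at least double; whether either level is right in itself, these counts do not say.

Held against that rule, this pair's difference changes by 2.0 kcal/mol, outside the rule's 1.8 kcal/mol; and the phenyl member keeps the lower reaction energy from B3LYP-D3(BJ)/def2-SVP to B3LYP-D3(BJ)/def2-TZVP.

How often such an estimate holds was counted on some computed cases of the class; for further cases it may hold less often.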